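`COC(=O)C[N+:1](=[CH2:3])[O-:5].C/[CH:8]=[CH:9]/C(F)(F)F`

The ring we keep on the board has five atoms: C3, N1 and O5 from one partner, C8 and C9 from the other. Let us write out the reaction as drawn: `COC(=O)C[N+:1](=[CH2:3])[O-:5].C/[CH:8]=[CH:9]/C(F)(F)F>>COC(=O)C[N:1]1[CH2:3][C@H:8](C)[C@@H:9](C(F)(F)F)[O:5]1`. As drawn, from left to right, this step is a 1,3-dipolar cycloaddition of a nitrone to an alkene. In `[CH2:3]=[N+:1]([O-:5])CC(=O)OC`, N1 carries the positive formal charge and a double bond to C3, O5 carries the negative formal charge, and a chain ending in an ester group hangs on N1. In `C/[CH:8]=[CH:9]/C(F)(F)F`, C8 holds a methyl group, C9 holds a trifluoromethyl group, and a double bond joins the two carbons. By bond order is meant the Wiberg bond order in the IAO basis. Reading across the arrow, C3-C8 forms, and O5-C9 forms. C3-N1 drops to a single bond, and C8-C9 drops to a single bond. In `COC(=O)C[N:1]1[CH2:3][C@H:8](C)[C@@H:9](C(F)(F)F)[O:5]1` the ring runs N1, C3, C8, C9, O5 and back to N1, with N1 and O5 free of formal charge. C8 keeps its methyl group, C9 keeps its trifluoromethyl group, and the chain with the ester group stays on N1. The path we follow has the endo shape, with methyl as the reference group on the alkene.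

The setting, unless another is named: electronic energy, B3LYP-D3(BJ)/def2-SVP, the gas phase, with a barrier measured from the complex of the two partners. We look at the two pairs of atoms, C3 with C8 and O5 with C9: the point at 24% of the stretch of the path in which the bonds change has an electronic energy at B3LYP-D3(BJ)/def2-SVP in the gas phase of 8.6 kcal/mol above the complex of the two partners, with 2.39 Å for C3-C8 (bond order 0.17), 2.34 Å for O5-C9 (0.14). Where does the transition state lie? 47% of the stretch of the path in which the bonds change lies before the transition state. Judged by how far the bond changes have come, the transition state is early. Along the path the bonds change in one stage. How high is the barrier at that place? The calculation finds a barrier of 12.5 kcal/mol at B3LYP-D3(BJ)/def2-SVP in the gas phase, in electronic energy, above the complex of the two partners. Beside it stands a barrier of 16.4 kcal/mol at ωB97M-V/def2-TZVP//B3LYP-D3(BJ)/def2-SVP in the gas phase, in electronic energy, above the complex of the two partners. What do C3-C8 and O5-C9 look like at the saddle point? The point at 47% of the stretch of the path in which the bonds change has an electronic energy at B3LYP-D3(BJ)/def2-SVP in the gas phase of 12.5 kcal/mol above the complex of the two partners, with 2.09 Å for C3-C8 (bond order 0.44), 2.14 Å for O5-C9 (0.34). We turn to C3 and C8 once more, and to O5 and C9: the point at 74% of that stretch has an energy of 1.9 kcal/mol, with 1.73 Å for C3-C8 (bond order 0.82), 1.91 Å for O5-C9 (0.64). From the point at 74% of that stretch the energy has 24.7 kcal/mol yet to fall to the minimum at the product end of the path. The calculation gives a reaction energy of -22.8 kcal/mol at B3LYP-D3(BJ)/def2-SVP in the gas phase, in electronic energy, between the minima at the two ends of the path.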